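Read the groups off the drawing: `C[C@@H](C(=O)C(F)(F)F)[c:2]1[n:6][s:8][c:9](=O)[o:1]1>>C[C@@H](C(=O)C(F)(F)F)[C:2]#[N+:6][S-:8].O=[C:9]=[O:1]`. As drawn, from left to right, this step is a loss of carbon dioxide from a 1,3,4-oxathiazol-2-one to a nitrile sulfide.

On the left, the ring atom C2 carries the side chain: one carbon bearing a hydrogen and a methyl group, joined to a ketone carbonyl whose far side is a trifluoromethyl group. C2 is also bonded to two ring atoms, N6 and O1. Next to O1 stands C9, the ring's carbonyl carbon. C9 is bonded to S8, and S8 to N6, making a five-membered ring. On the right stand two separate molecules. One is `C[C@H]([C:2]#[N+:6][S-:8])C(=O)C(F)(F)F`, with the side chain on C2, a formal plus charge on N6, and a formal minus charge on S8 at the end of the chain. The other is `O=[C:9]=[O:1]`, in which C9 holds O1 and the oxygen of the ring's carbonyl. Two bonds break, C2-O1 and S8-C9. No bond joins a new pair of atoms. C2-N6 rises to a triple bond. C9-O1 rises to a double bond.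

All energies are electronic energies in the gas phase; both levels are run on one set of geometries, from B3LYP-D3(BJ)/def2-SVP; each reaction energy is taken between the separate, relaxed molecules of the two sides. For this step the calculation gives a reaction energy of 19.8 kcal/mol at M06-2X/def2-TZVP and of 24.5 kcal/mol at ωB97M-V/def2-TZVP: a shift of +4.7 kcal/mol. Within the class, over 261 counted steps, the same change of level shifts the reaction energy by +4.7 kcal/mol in the median, by +4.4 kcal/mol to +5.0 kcal/mol in eight of ten; among those counted, this step lies inside that span. As to a further step of the class, the estimate of the reaction energy at ωB97M-V/def2-TZVP is the value at M06-2X/def2-TZVP plus 4.7 kcal/mol; 0.3 kcal/mol is the margin (how far that span reaches from its median); that margin is on the change of level alone. Worked on this step, 19.8 kcal/mol plus 4.7 kcal/mol makes 24.5 kcal/mol: the value at ωB97M-V/def2-TZVP, to the tenth.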